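`C1C[N+:7]([O-:5])=[CH:4]C1.CO/[CH:1]=[CH:8]/C`

On the alkene, the methoxy group stands on C1 and the methyl group on C8, and each of these two carbons also carries one hydrogen. In the cyclic partner, a ring of five atoms is built from N7, C4 and three methylene groups. C4 carries one hydrogen and is double-bonded to N7, while N7 also bears O5. The formal positive charge sits on N7 and the formal negative charge on O5. The reaction as drawn is `C1C[N+:7]([O-:5])=[CH:4]C1.CO/[CH:1]=[CH:8]/C>>CO[C@H:1]1[C@H:4]2CCC[N:7]2[O:5][C@@H:8]1C`.

As drawn, from left to right, this step is a 1,3-dipolar cycloaddition of a nitrone to an alkene.

Two bonds form: C4-C1 and O5-C8. C4-N7 drops to a single bond, and C1-C8 drops to a single bond. Both formal charges are gone in the drawn product, where C1 bears the methoxy group and is joined to C4 and C8, and C8 bears the methyl group and is joined to C1 and O5. A new ring of five atoms, made up of C1, C4, N7, O5 and C8, shares C4-N7 with the old ring. The transition state treated here is the exo one, and its reacting atoms form a ring of five atoms. Endo and exo go by the alkene's methyl group here, and not by its ether group.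

Three things remain open: the place of the transition state on the path, the height of the barrier, and the progress of the forming bonds at the saddle point. Throughout, energies are given in electronic energy at B3LYP-D3(BJ)/def2-SVP in the gas phase and a barrier is counted from the complex of the two partners, unless something else is named, and the bond orders are of Wiberg's kind, in the IAO basis.

Where does the transition state lie? The transition state is reached at 51% of the stretch of the path in which the bonds change. C4-C1 and O5-C8 are the bonds to look at there: once 51% of the stretch of the path in which the bonds change lies behind, the electronic energy at B3LYP-D3(BJ)/def2-SVP in the gas phase has come to 16.7 kcal/mol above the complex of the two partners; C4-C1 measures 2.14 Å (bond order 0.41), O5-C8 measures 2.08 Å (0.36).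

How high is the barrier? The calculation finds a 16.7 kcal/mol barrier above the complex of the two partners, in electronic energy at B3LYP-D3(BJ)/def2-SVP in the gas phase. Beside it stands a 19.6 kcal/mol barrier above the complex of the two partners, in electronic energy at ωB97M-V/def2-TZVP//B3LYP-D3(BJ)/def2-SVP in the gas phase.

How far have the forming bonds come at the transition state? The two forming bonds have made 40% of their change in bond order at the transition state, on average: by that measure (under 40% early, over 60% late) it is central; where it lies on the way, in per cent of the stretch, is another measure. The path runs in one stage.

Then the look returns to C4-C1 and O5-C8: once 96% of the stretch of the path in which the bonds change lies behind, the electronic energy at B3LYP-D3(BJ)/def2-SVP in the gas phase has come to 10.8 kcal/mol below the complex of the two partners; C4-C1 measures 1.64 Å (bond order 0.91), O5-C8 measures 1.61 Å (0.84). At 96% of that stretch the path is not yet at its end: the energy there lies 8.2 kcal/mol above the minimum at the product end of the path. Computed for the step is a reaction energy of -19.0 kcal/mol between the minima at the two ends of the path, in electronic energy at B3LYP-D3(BJ)/def2-SVP in the gas phase.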